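`C[C:8]#[N+:6][O-:4].N#CC[N:2]=[CH2:7]`

The ring in which the bonds change has five atoms, O4, N6, C8, N2 and C7, and the reaction that closes it is `C[C:8]#[N+:6][O-:4].N#CC[N:2]=[CH2:7]>>C[C:8]1=[N:6][O:4][CH2:7][N:2]1CC#N`. The step drawn here, read from left to right, is a 1,3-dipolar cycloaddition of a nitrile oxide to an imine. Partner A is `C[C:8]#[N+:6][O-:4]`, which bears O4, N6 and C8, and partner B is `[CH2:7]=[N:2]CC#N`, which bears N2 and C7. Two bonds form, C8-N2 and O4-C7, and none of the drawn bonds breaks. In partner A, C8 carries a methyl group and is triply bonded to N6; N6 bears the formal positive charge and is singly bonded to O4, which bears the formal negative charge. In partner B, C7 is a methylene end doubly bonded to N2, and N2 carries the cyanomethyl group. In the product the link between C8 and N6 is drawn double, and N2-C7 drops to a single bond.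

How long are the two new bonds at the saddle point, how far has each come, and where between reactants and product does that point lie? The optimised transition state has 2.06 Å for C8-N2 and 2.24 Å for O4-C7 at the transition state. The finished ring has C8-N2 measuring 1.40 Å at the product end of the path and O4-C7 measuring 1.41 Å. For the next questions, by bond order is meant the Wiberg bond order in the IAO basis, by charge the IAO charge, at B3LYP-D3(BJ)/def2-SVP. The new links appear as C8-N2 with a bond order of 0.33 at the transition state and O4-C7 with a bond order of 0.25. The bonds already in place appear as C8-N6 with a bond order of 2.12, N2-C7 with a bond order of 1.68 and N6-O4 with a bond order of 1.34. The two forming bonds have made 28% of their change in bond order on average, and the transition state is early.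

Which partner gives electrons? Of the two possible orbital pairings, the gap from the HOMO of partner A to the LUMO of partner B at B3LYP-D3(BJ)/def2-SVP, 5.7 eV, is smaller than the gap from the HOMO of partner B to the LUMO of partner A at B3LYP-D3(BJ)/def2-SVP, 8.5 eV. The calculation places a net charge of -0.01 e on partner A at the transition state and a net charge of 0.01 e on partner B at the transition state.

What does it cost to bend each partner into shape, and how high is the barrier? For the energies, energies are given in electronic energy at ωB97M-V/def2-TZVP//B3LYP-D3(BJ)/def2-SVP in the gas phase, unless something else is named, and a barrier is counted from the separated molecules. The electronic distortion energy of partner B at B3LYP-D3(BJ)/def2-SVP in the gas phase, 3.5 kcal/mol, is smaller than that of partner A, 21.9 kcal/mol. The 21.9 kcal/mol of electronic energy to distort partner A, the 3.5 kcal/mol of electronic energy to distort partner B and the electronic interaction energy of -19.6 kcal/mol between them add up to the barrier of 5.8 kcal/mol in electronic energy above the separated molecules at B3LYP-D3(BJ)/def2-SVP in the gas phase. With the triple-zeta basis the calculation arrives at a barrier in electronic energy above the separated molecules at ωB97M-V/def2-TZVP//B3LYP-D3(BJ)/def2-SVP in the gas phase that comes to 9.3 kcal/mol. Where does the step end? It closes with a reaction energy of -45.9 kcal/mol in electronic energy between the separate, relaxed molecules of the two sides at ωB97M-V/def2-TZVP//B3LYP-D3(BJ)/def2-SVP in the gas phase.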